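`[CH:2]#[N+:3][O-:4].C[C:9]1=[CH:5]C1`

Five atoms make up the ring in which the bonds change: C2, N3 and O4 of `[CH:2]#[N+:3][O-:4]`, and C5 and C9 of `C[C:9]1=[CH:5]C1`. In the oxide partner C2 carries a hydrogen and is drawn with a triple bond to N3, which bears a formal positive charge; O4 bears the negative one. In the other partner C5 and C9 are the two doubly bonded carbons of a three-membered ring, and C9 carries the methyl group.

The product `C[C@:9]12C[C@H:5]1[CH:2]=[N:3][O:4]2` tells which bonds must change. C2-C5 forms and O4-C9 forms, so a new ring closes onto the small ring that was already there. C5-C9 drops to a single bond and now belongs to both rings. C2-N3 is drawn as a double bond in the product.

Several things are open. Where on the path does the top of the climb lie, and how high is it? Where do the four atoms of the two new bonds stand at that place? Do the two new bonds change together or one after the other? And is there any resting place on the way?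

Two conventions are needed to go on. For the energies, what follows is electronic energy at B3LYP-D3(BJ)/def2-SVP in the gas phase wherever nothing else is named, with each barrier counted from the complex of the two partners. For the bonds, by bond order is meant the Wiberg bond order in the IAO basis, by charge the IAO charge.

Where is the top? In the calculation the transition state comes at 21% of the stretch of the path in which the bonds change, and judged by how far the bond changes have come, the transition state is early.

What is there to look at in the molecule at that place? The two gaps across which the partners join, from C2 to C5 and from O4 to C9. The computed path has this: 21% into the stretch of the path in which the bonds change, the electronic energy at B3LYP-D3(BJ)/def2-SVP in the gas phase stands at 11.3 kcal/mol above the complex of the two partners; C2-C5 is 2.27 Å long (bond order 0.25), O4-C9 is 2.50 Å long (0.15).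

How high is the climb, then? The optimised saddle point stands for a barrier of 11.3 kcal/mol in electronic energy above the complex of the two partners at B3LYP-D3(BJ)/def2-SVP in the gas phase. A second energy on the same geometry comes out as a barrier of 14.1 kcal/mol in electronic energy above the complex of the two partners at ωB97M-V/def2-TZVP//B3LYP-D3(BJ)/def2-SVP in the gas phase.

Is there a resting place beyond the top? On this the finding is that the path has a single stage.

Do the two new bonds change side by side? As for the sequence, along the path O4-C9 lags behind C2-C5. The places on the path can be named for each bond: C2-C5 is half changed at 36% of the stretch of the path in which the bonds change, while O4-C9 is half changed at 53% of that stretch.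

What remains is the product end of the stretch. The thing to look at there is again the pair of new bonds, the carbon-carbon one and the carbon-oxygen one, and the energy that goes with them. Close to the end, 98% into the stretch of the path in which the bonds change, the electronic energy at B3LYP-D3(BJ)/def2-SVP in the gas phase stands at 57.0 kcal/mol below the complex of the two partners; C2-C5 is 1.50 Å long (bond order 1.02), O4-C9 is 1.59 Å long (0.86).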